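`C[N-:8][N+:9]#[C:7]C(F)(F)F.CCS(=O)(=O)[C:3]#[N:2]`

Ring to keep in view: five atoms, with N8, N9 and C7 coming from one molecule and C3 and N2 from the other. One partner is `C[N-:8][N+:9]#[C:7]C(F)(F)F`, an open chain of those three atoms. As drawn, N8 carries a formal minus charge and a methyl group, and it has a single bond to N9. N9 carries a formal plus charge and is triply bonded to C7, and C7 carries a trifluoromethyl group. The other partner is `CCS(=O)(=O)[C:3]#[N:2]`, a cyano group on a sulfonyl sulfur: C3 is triply bonded to N2 and singly bonded to that sulfur, and the sulfur also bears an ethyl group and two oxygens.

The two ends of the chain add across the cyano group. C7-N2 forms as C7 attaches to the cyano nitrogen, and N8-C3 forms as N8 attaches to the cyano carbon. C7-N9 and N2-C3, each a triple bond in the partners, become bonds of the new ring. The product is `CCS(=O)(=O)[c:3]1[n:8](C)[n:9][c:7](C(F)(F)F)[n:2]1`, a neutral five-membered ring of three nitrogens and two carbons, with the formal charges gone. N8 now bears C3 as a new neighbour, and C7 bears N2.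

The numbers of 55 reactions of our own computing, each, as drawn, a 1,3-dipolar cycloaddition of a nitrile imine to a nitrile, stand together on a card (a summary in numbers, counted over reactions of one class) of this reaction's class; all of them pair a nitrile imine with a nitrile whose cyano group stands on a saturated carbon or an aromatic ring, a cyanoformate ester, a carbamoyl cyanide, a sulfonyl cyanide, or an N,N-disubstituted cyanamide. The level is ωB97M-V/def2-TZVP//B3LYP-D3(BJ)/def2-SVP in the gas phase, the energies are electronic, and a barrier counts from the separated molecules. The card's barriers: median 5.7 kcal/mol; eight in ten from 2.1 kcal/mol to 8.5 kcal/mol. With each member left out in turn, the median of the others misses its barrier by 2.3 kcal/mol on the mean and comes within two kcal/mol for 47% of them. For this reaction, left out of the count, the card says 5.8 kcal/mol. The barrier that the calculation finds for this reaction is 2.5 kcal/mol. Held against the range that eight in ten of the card's barriers fill, this barrier lies inside it. 3.3 kcal/mol too high: so the estimate came out, a miss larger than the card's mean error of 2.3 kcal/mol. At the saddle point, the card has C7-N2 between 1.96 Å and 2.38 Å in eight of ten reactions and estimates 2.11 Å; calculated: 2.33 Å; the card has N8-C3 between 2.14 Å and 2.70 Å in eight of ten reactions and estimates 2.34 Å; calculated: 2.17 Å. The estimate has the two forming bonds the wrong way round: it makes N8-C3 the longer, the calculation C7-N2.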